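The reaction as drawn, `C[Se@:5]([C@@H:6](C#N)[CH3:9])=[O:4]>>N#C[CH:6]=[CH2:9].C[Se:5][OH:4]`, puts a cyano group on C6 and a methyl group on Se5. The step drawn here, read from left to right, is a selenoxide syn elimination. In the reactant, `[CH3:9][C@H:6](C#N)[Se@@:5](C)=[O:4]`, Se5 is also bonded to C6 and, by a double bond, to O4. C6 also carries one hydrogen, and its other neighbour, C9, is a methyl carbon bearing H9. H9 passes from C9 to O4: the H9-C9 bond breaks and the H9-O4 bond forms. The C6-Se5 bond breaks as well, C9-C6 rises to a double bond, and Se5-O4 drops to a single bond. At the saddle point the reacting atoms form a ring of five atoms. The products are the alkene `[CH2:9]=[CH:6]C#N` and `C[Se:5][OH:4]`, in which O4 carries the former H9. A solvent model enters by single points alone, on the geometries optimised in the gas phase; barriers are told in electronic energy, at B3LYP-D3(BJ)/def2-SVP; every barrier is taken from the reactant at its lowest located minimum. This step has a barrier of 16.1 kcal/mol in the gas phase and one of 16.9 kcal/mol in a conductor-like polarizable continuum model of toluene, a shift of +0.8 kcal/mol with the change of medium. Among the steps counted for the class, 134 in all, the same change of medium shifts the barrier by +1.1 kcal/mol in the median, and by +0.4 kcal/mol to +1.5 kcal/mol in eight of ten; this step belongs to those counted and lies within that span. Where a further step of this class comes in, the class's rule gives that step's barrier in the conductor-like model of toluene as the one in the gas phase plus 1.1 kcal/mol; the margin on that is 0.7 kcal/mol, the span's greatest distance from the median; no error of a continuum model is in that margin, only the spread of the shift; more than half of the median shift is margin here (0.7 kcal/mol of 1.1 kcal/mol): the direction carries to a further step, the size much less so. Taking this step as the case, 16.1 kcal/mol plus 1.1 kcal/mol is 17.2 kcal/mol, and the calculation in the conductor-like model of toluene has 16.9 kcal/mol; the gap, 0.3 kcal/mol, lies inside the margin; with nothing added the gap would be 0.8 kcal/mol. With the geometries unchanged, a better level, ωB97M-V/def2-TZVP, gives this step a gas-phase barrier of 25.6 kcal/mol.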